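Look at the board with me: `CC(C)(c1ccc([N+](=O)[O-])cc1)[CH:8]=[O+:7][BH3-:6]>>CC(C)(c1ccc([N+](=O)[O-])cc1)[CH2:8][O:7][BH2:6]`.

The bond to be made is H6-C8, and the bond to be broken is B6-H6. The step drawn here, read from left to right, is a hydride shift from boron to carbon in the Lewis adduct of a borane and a carbonyl compound.

Let us walk through the two molecules, starting on the left. What is `[BH3-:6][O+:7]=[CH:8]C(C)(C)c1ccc([N+](=O)[O-])cc1`? It is a carbonyl compound with a borane bound at its oxygen: O7 holds a double bond to C8 and a single bond to B6. Now check the formal charges on those atoms. O7 is drawn with a plus charge and B6 with a minus charge. What sits on the boron? B6 carries three hydrogens, and H6 is one of them. What sits on C8? You find one hydrogen and one carbon neighbour, and that neighbour carries no hydrogen at all. It bears two methyl groups and a benzene ring. The ring has six carbons, and the position opposite its point of attachment holds a nitro group, drawn with its own pair of charges: plus on the nitrogen, minus on one oxygen.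

Now go to the right side, `[BH2:6][O:7][CH2:8]C(C)(C)c1ccc([N+](=O)[O-])cc1`. Where has H6 gone? H6-C8 forms and B6-H6 breaks, which leaves C8 with two hydrogens and B6 with two hydrogens. C8-O7 drops to a single bond. O7 and B6 are joined by a single line on both sides of the arrow, and the plus and minus charges on those two atoms are gone from the drawing. Notice how the reacting atoms are arranged: B6 and C8 are both neighbours of O7, they have no bond to each other in either structure, and H6 is the one atom that changes its partner. What stays untouched? The carbon next to C8 with its two methyl groups, the benzene ring and the nitro group are drawn the same on both sides.

At B3LYP-D3(BJ)/def2-SVP in the gas phase: electronic energies, counted from the minimum at the reactant end of the path; a bond's progress is the share made of its change in Wiberg bond order between the path's two ends.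

The step has a barrier of 14.7 kcal/mol and a reaction energy of -38.0 kcal/mol.

The saddle point has H6-C8 at 2.10 Å (bond order 0.06) and B6-H6 at 1.24 Å (bond order 0.88).

The 85 steps of its class, computed alike, have a median of 10% for how far the two forming and breaking bonds have come at the saddle point, and eight of ten lie between 4% and 14%; here it is 6% on the mean: this step lies inside that span.

Cut in two at their median reaction energy, -37.5 kcal/mol, these steps part so: the more downhill half has its saddle points at a median of 12%, the other half at 10%: 2 points apart, the more downhill half the further along, but step by step the tie is weak (a correlation of -0.16 between reaction energy and progress; short of -0.50): in this class the two halves do not part clearly; this step is of the more downhill half.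

Its class beside two others computed alike, in the order of their median reaction energies; each gives that median and the median of how far the bonds have come at the saddle points: this step's own class, 85 steps: -37.5 kcal/mol, 10%; 148 steps of the kind a transfer of two hydrogens from an amine borane to a carbonyl group: -16.1 kcal/mol, 38%; 144 steps of the kind a loss of carbon dioxide from a 1,3,4-oxathiazol-2-one to a nitrile sulfide: +8.4 kcal/mol, 62%.

A next step of this step's class has 6 points to allow for around the class's median: eight of ten or more of its steps keep within that.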